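What does the step `C[Si](C)(C)[C@@:7]1(C)[CH2:6][C:8](=O)[O:3]1>>C[Si](C)(C)[C:7](C)=[O:3].O=[C:8]=[CH2:6]` do to the bonds of its four-membered ring, and how high is its barrier? The starting molecule is `C[Si](C)(C)[C@@:7]1(C)[CH2:6][C:8](=O)[O:3]1`. On C7 sit a trimethylsilyl group, attached through silicon, and a methyl group; C7 carries no hydrogen and is the one stereocentre as drawn. Next to it stands C6, a methylene carbon with two hydrogens and no other substituent. C8 is the carbonyl carbon of the lactone: it bears an oxygen outside the ring by a double bond and is joined by single bonds to C6 and to the ring oxygen O3. O3 links C8 back to C7, which closes the ring.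

As drawn, from left to right, this step is a [2+2] cycloreversion of a beta-lactone to a ketene and a carbonyl compound.

Two bonds of the ring break, C6-C7 and O3-C8. These two share no atom, so the ring parts into two fragments, one holding C7 and O3, the other C6 and C8. The bond within each fragment changes as well: C7-O3 rises to a double bond, and C6-C8 rises to a double bond. One product, `C[Si](C)(C)[C:7](C)=[O:3]`, has a new carbonyl group at C7, which keeps its methyl and trimethylsilyl groups and now bears three groups in all, so the stereocentre of the reactant is gone. The other product, `O=[C:8]=[CH2:6]`, is the ketene: C6 keeps its two hydrogens as a terminal methylene, and C8 holds double bonds to C6 and to the oxygen it carried outside the ring.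

Geometries from B3LYP-D3(BJ)/def2-SVP; on them electronic energies in the gas phase, barriers from the reactant at its lowest located minimum.

The barrier of this step: 50.3 kcal/mol at B3LYP/def2-SVP; 49.1 kcal/mol at B3LYP-D3(BJ)/def2-SVP; the move, -1.2 kcal/mol.

Over 161 steps of the class, computed alike, that change has a median of -0.6 kcal/mol; its middle eight tenths run from -1.1 kcal/mol to 0.0 kcal/mol: this step lies under the lower end of that span.

The barrier at B3LYP/def2-SVP with the class's median added came within 0.6 kcal/mol of the barrier at B3LYP-D3(BJ)/def2-SVP in eight of ten or more of these steps: allow for as much on a next step of the class.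

Tried on this step: 49.7 kcal/mol expected, 49.1 kcal/mol found at B3LYP-D3(BJ)/def2-SVP: off by 0.6 kcal/mol, inside the allowance.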